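`C/[N:8]=[N+:2](\C)[N-:3]C1CC1.Cl[C:5]#[CH:6]`

Two bonds have to be made, N8-C5 and N3-C6, and you read them off this reaction: `C/[N:8]=[N+:2](\C)[N-:3]C1CC1.Cl[C:5]#[CH:6]>>C[N:8]1[N:2](C)[N:3](C2CC2)[CH:6]=[C:5]1Cl`. As drawn, from left to right, this step is a 1,3-dipolar cycloaddition of an azimine to an alkyne. What stands on the left? The azimine `C/[N:8]=[N+:2](\C)[N-:3]C1CC1` is an open chain of three nitrogens: N8 carries a methyl group and is double-bonded to N2, N2 carries a methyl group of its own and the positive charge, and N3 carries the negative charge and a cyclopropyl group. The alkyne `[CH:6]#[C:5]Cl` has a triple bond between C5, which carries the chlorine, and C6, which carries a hydrogen. And on the right? The product `C[N:8]1[C:5](Cl)=[CH:6][N:3](C2CC2)[N:2]1C` is a ring of five atoms, N8, N2, N3, C6 and C5, with no formal charge on any of them. What has to be broken? Look for a bond that is gone outright and you find none: every pair of atoms bonded on the left is still bonded on the right. N8-N2 drops to a single bond, and C5-C6 is a double bond in the product. Which end goes where? The chlorine-bearing C5 is bonded to the methyl-bearing N8, and the hydrogen-bearing C6 to N3, the nitrogen with the cyclopropyl group. A reaction energy is the difference between the separate, relaxed molecules of the two sides; both levels are run on one set of geometries, from B3LYP-D3(BJ)/def2-SVP; the energies are electronic, in the gas phase. From M06-2X/def2-TZVP to ωB97M-V/def2-TZVP this step's reaction energy goes from -58.7 kcal/mol to -61.8 kcal/mol: the reaction energy shifts by -3.1 kcal/mol. Over 413 counted steps of this class, shifts run from -3.7 kcal/mol to -1.8 kcal/mol in eight cases of ten, with a median of -2.8 kcal/mol; this step, one of those counted, lies inside that span. On a further step of the class, the reaction energy at ωB97M-V/def2-TZVP is estimated as the one at M06-2X/def2-TZVP less 2.8 kcal/mol, usually to within 1.0 kcal/mol, as far as that span reaches from the median; the margin tells how well the one level can stand in for the other in this class, not how accurate either is. For this step the rule yields -58.7 kcal/mol less 2.8 kcal/mol, that is -61.5 kcal/mol; the calculation at ωB97M-V/def2-TZVP has -61.8 kcal/mol, a gap of 0.3 kcal/mol, inside the margin.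

How often such an estimate holds was counted on some computed cases of the class; for further cases it may hold less often.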